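We start at the reactant end of the path, with two molecules on the board and each bond as drawn: `O=[S:7]1CCCC1.Clc1ccc([C:5](=[O:9])[O:1][OH:4])cc1>>O=[S:7]1(=[O:4])CCCC1.Clc1ccc([C:5]([OH:9])=[O:1])cc1`. As drawn, from left to right, this step is an oxidation of a sulfoxide to a sulfone by a peracid.

Let us read the left side slowly. The sulfoxide is a five-membered ring of four carbons and one sulfur. That sulfur is S7, and it carries one oxygen already. The partner is a benzene ring with chlorine para to C5. C5 holds O9 by a double bond and O1 by a single bond. O1 is joined to O4, and O4 carries H4, so a chain runs from C5 through two oxygens to a hydrogen.

Now we turn to the right side. S7 carries two oxygens, one of them O4. The former H4 sits on O9, and C5 keeps O1 as its doubly bonded oxygen. So two bonds form and two break: S7-O4 and H4-O9 are new, while O4-H4 and O4-O1 are lost. C5-O9 drops to a single bond, and O1-C5 rises to a double bond. O4 is the atom to watch: on the left it is bonded to O1 and H4, and on the right to S7 alone.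

We fix our terms for the board. For everything that comes, energies are given in electronic energy at B3LYP-D3(BJ)/def2-SVP in the gas phase, unless something else is named, and a barrier is counted from the complex of the two partners. Likewise, the bond orders are of Wiberg's kind, in the IAO basis and the charges are IAO charges.

Where on the path does the transition state lie? The transition state lies at 33% of the stretch of the path in which the bonds change. Here we look at the bonds of O4 and at H4-O9: at 33% of the stretch of the path in which the bonds change the electronic energy at B3LYP-D3(BJ)/def2-SVP in the gas phase is 11.7 kcal/mol above the complex of the two partners, with S7-O4 at 2.13 Å (bond order 0.33), H4-O9 at 1.69 Å (0.13), O4-H4 at 1.00 Å (0.73), O4-O1 at 1.78 Å (0.53). The climb to this saddle point comes out as a barrier in electronic energy above the complex of the two partners at B3LYP-D3(BJ)/def2-SVP in the gas phase that comes to 11.7 kcal/mol. Right beside it stands a barrier in electronic energy above the complex of the two partners at ωB97M-V/def2-TZVP//B3LYP-D3(BJ)/def2-SVP in the gas phase that comes to 20.8 kcal/mol.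

Which has come further at this saddle point, O4-O1 or S7-O4? At the transition state, O4-O1 is further along than S7-O4. And how far have the four bonds come at this point? The four forming and breaking bonds have made 22% of their change in bond order at the transition state, on average: by that measure (under 40% early, over 60% late) it is early; where it lies on the way, in per cent of the stretch, is another measure.

Do the bonds change together or one after the other? Along the path O4-O1 changes before S7-O4, and along the path S7-O4 changes before H4-O9. Along the path H4-O9 and O4-H4 change together. For the whole step, the path has a single stage. In numbers, O4-O1 reaches half of its change at 37% of the stretch of the path in which the bonds change, S7-O4 reaches half of its change at 57% of that stretch, and H4-O9 reaches half of its change at 88% of that stretch.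

Now we turn to O4-H4 and H4-O9: at 75% of the stretch of the path in which the bonds change the electronic energy at B3LYP-D3(BJ)/def2-SVP in the gas phase is 0.7 kcal/mol below the complex of the two partners, with S7-O4 at 1.76 Å (bond order 0.74), H4-O9 at 1.55 Å (0.24), O4-H4 at 1.08 Å (0.61), O4-O1 at 2.17 Å (0.12). At 75% of that stretch the path is not yet at its end: the energy there lies 63.9 kcal/mol above the minimum at the product end of the path. The calculation gives a reaction energy of -64.6 kcal/mol in electronic energy between the minima at the two ends of the path at B3LYP-D3(BJ)/def2-SVP in the gas phase. The def2-SVP basis is too small for the bonds of oxidised sulfur. B3LYP-D3(BJ)/def2-SVP puts this step's reaction energy too high: on the same geometries ωB97M-V/def2-TZVP gives -79.4 kcal/mol.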